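In `[CH:5]#[N+:6][NH-:9].Fc1cc(F)cc(C[C:8]#[CH:4])c1>>Fc1cc(F)cc(C[c:8]2[nH:9][n:6][cH:5][cH:4]2)c1`, hydrogen is the sole substituent at both ends of the nitrile imine, C5 and N9, while the alkyne carries hydrogen on C4 and a methylene group on C8. That methylene group links C8 to a phenyl ring with two fluorine atoms, both meta to the methylene carbon. One molecule is the parent nitrile imine: C5 is triple-bonded to N6, which carries the formal positive charge, and N6 is singly bonded to N9, which carries the formal negative charge. The other molecule is a terminal alkyne, with C4 as its terminal carbon and a triple bond to C8. In the reaction two bonds form, C5-C4 and N9-C8, joining the two ends of the nitrile imine to the two alkyne carbons. In a Kekulé drawing of the product, C5-N6 and C4-C8 each drop to a double bond. The product has a new ring of five atoms, two of them adjacent nitrogen atoms, and it carries no formal charge. Of the atoms in that ring, N6 alone bears no substituent.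

This reaction's class has a card (the numbers of one class's reactions, counted together), which rests on 30 reactions of our own computing; each is, as drawn, a 1,3-dipolar cycloaddition of a nitrile imine to an alkyne; all of them pair a nitrile imine with a terminal alkyne; for each the path counted is the one that bonds the substituted carbon of the alkyne to the nitrogen end of the dipole. At ωB97M-V/def2-TZVP//B3LYP-D3(BJ)/def2-SVP in the gas phase, all energies are electronic; a barrier counts from the separated molecules. The card's barriers have a median of 6.0 kcal/mol; eight of ten lie between 1.4 kcal/mol and 8.8 kcal/mol. With each member left out in turn, the median of the others misses its barrier by 2.5 kcal/mol on the mean and comes within two kcal/mol for 47% of them. The card's estimate for this reaction, made without it, comes to 6.0 kcal/mol. Computed, this reaction's barrier comes to 7.6 kcal/mol. The range of eight in ten of the card's barriers has this one inside it. The estimate is 1.6 kcal/mol too low; this miss is smaller than the card's mean error, 2.5 kcal/mol. At the saddle point, C5-C4: between 2.24 Å and 2.35 Å in eight of ten of the card's reactions, 2.29 Å by the card's estimate, 2.30 Å in the calculation; N9-C8: between 2.45 Å and 2.70 Å in eight of ten of the card's reactions, 2.62 Å by the card's estimate, 2.45 Å in the calculation.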